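`CS(=O)(=O)/[CH:7]=[CH:4]/[CH:5]=[CH2:3].Clc1ccccc1[CH:9]=[O:1]`

Start with what sits where on the two molecules. The chain carries a methylsulfonyl group directly on C7. C4 and C5 each bear one hydrogen, and C3 at the other end is a bare methylene. On the second molecule, the aldehyde carbon C9 bears the chlorophenyl ring, with the chlorine on the ring position next door, and O1 is the carbonyl oxygen. The reaction as drawn is `CS(=O)(=O)/[CH:7]=[CH:4]/[CH:5]=[CH2:3].Clc1ccccc1[CH:9]=[O:1]>>CS(=O)(=O)[C@H:7]1[CH:4]=[CH:5][CH2:3][O:1][C@@H:9]1c1ccccc1Cl`. As drawn, from left to right, this step is a hetero-Diels-Alder reaction of a diene with a heterodienophile. Two bonds form, C7-C9 and C3-O1. C9-O1 drops to a single bond, C5-C3 drops to a single bond, C7-C4 drops to a single bond, and C4-C5 rises to a double bond. The product is a six-membered ring holding O1, with the methylsulfonyl group on C7 and the chlorophenyl ring on the neighbouring C9. On the path, the reacting atoms form a ring of six atoms in an exo arrangement.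

The forecaster reasoned that the methylsulfonyl group would drain electron density from the diene and that the aldehyde carbonyl would itself be electron-poor. It concluded that neither polarity would be well matched and that the frontier orbitals would lie far apart. It expected the transition state to be reached largely by distortion. With no Lewis acid and no solvent, the climb should be a hard one for a cycloaddition.

The forecaster thought that swapping two pi bonds for two sigma bonds would drive the step. It argued that giving up a strong carbon-oxygen pi bond would cost a good deal. It reasoned that the aryl ring and the sulfonyl group would both lose conjugation. It expected the step to release energy, but less than an all-carbon cycloaddition would.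

Now to the calculation. The setting, unless another is named: electronic energy, ωB97M-V/def2-TZVP//B3LYP-D3(BJ)/def2-SVP, the gas phase, with a barrier measured from the separated molecules. For the climb to the saddle point, the calculation finds a barrier of 26.2 kcal/mol in electronic energy above the separated molecules at ωB97M-V/def2-TZVP//B3LYP-D3(BJ)/def2-SVP in the gas phase. The blind forecast of 32.0 kcal/mol for the barrier in electronic energy above the separated molecules at ωB97M-V/def2-TZVP//B3LYP-D3(BJ)/def2-SVP in the gas phase was 5.8 kcal/mol too high.

A chemist can count this climb from two places, and the separated molecules are only one of them. The two partners also form a complex, and from that complex the computed climb is a barrier of 29.6 kcal/mol in electronic energy above the complex of the two partners at ωB97M-V/def2-TZVP//B3LYP-D3(BJ)/def2-SVP in the gas phase.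

Next comes the method, with the structures left untouched. Level after level on the same structures (the saddle point and the minima on both sides, from B3LYP-D3(BJ)/def2-SVP), the barrier in electronic energy above the separated molecules in the gas phase reads 17.9 kcal/mol at B3LYP-D3(BJ)/def2-SVP, 19.9 kcal/mol at B3LYP-D3(BJ)/6-31G(d), 23.5 kcal/mol at M06-2X/6-311+G(d,p), 22.7 kcal/mol at M06-2X/6-31G(d) and 26.2 kcal/mol at ωB97M-V/def2-TZVP. Taking the shifts one at a time, in electronic energy in the gas phase, the change from B3LYP-D3(BJ)/def2-SVP to B3LYP-D3(BJ)/6-31G(d)//B3LYP-D3(BJ)/def2-SVP raises the barrier, counted from the separated molecules, by 2.0 kcal/mol. Then, in electronic energy in the gas phase, the change from B3LYP-D3(BJ)/def2-SVP to M06-2X/6-31G(d)//B3LYP-D3(BJ)/def2-SVP raises the barrier, counted from the separated molecules, by 4.8 kcal/mol, and in electronic energy in the gas phase, the change from B3LYP-D3(BJ)/def2-SVP to M06-2X/6-311+G(d,p)//B3LYP-D3(BJ)/def2-SVP raises the barrier, counted from the separated molecules, by 5.6 kcal/mol.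

Continuum solvent comes in last. At B3LYP-D3(BJ)/def2-SVP, in electronic energy, a conductor-like polarizable continuum model of toluene in place of the gas phase raises the barrier, counted from the separated molecules, by 1.3 kcal/mol, and at B3LYP-D3(BJ)/def2-SVP, in electronic energy, the SMD (solvation model based on density) continuum model of toluene in place of the gas phase raises the barrier, counted from the separated molecules, by 2.2 kcal/mol. At B3LYP-D3(BJ)/def2-SVP, in electronic energy, a conductor-like polarizable continuum model of acetonitrile in place of the gas phase raises the barrier, counted from the separated molecules, by 2.4 kcal/mol, and at B3LYP-D3(BJ)/def2-SVP, in electronic energy, the SMD (solvation model based on density) continuum model of acetonitrile in place of the gas phase raises the barrier, counted from the separated molecules, by 2.2 kcal/mol.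

That leaves where the step leads. The ring closure ends with a reaction energy of -26.9 kcal/mol in electronic energy between the separate, relaxed molecules of the two sides at ωB97M-V/def2-TZVP//B3LYP-D3(BJ)/def2-SVP in the gas phase. The blind forecast of -12.0 kcal/mol for the reaction energy in electronic energy between the separate, relaxed molecules of the two sides at ωB97M-V/def2-TZVP//B3LYP-D3(BJ)/def2-SVP in the gas phase was 14.9 kcal/mol too high. The path itself shows a reaction energy of -19.1 kcal/mol in electronic energy between the minima at the two ends of the path at ωB97M-V/def2-TZVP//B3LYP-D3(BJ)/def2-SVP in the gas phase. The calculation also gives a reaction energy of -15.8 kcal/mol in electronic energy between the minima at the two ends of the path at B3LYP-D3(BJ)/def2-SVP in the gas phase.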